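What can be read straight off the drawings, before any energy is trusted? The azide `Fc1ccc([N:6]=[N+:5]=[N-:9])cc1` carries the fluorophenyl ring on N6, with the fluorine on the ring position opposite that nitrogen. The central nitrogen N5 bears no group, and the terminal nitrogen N9 is bare as well. The alkene `C[C:3](C)=[CH:4]CC#N` has two methyl groups on C3, while C4 bears one hydrogen and a methylene that leads on to the cyano group.

So the two ends of the azide differ, and the two ends of the double bond differ too. That leaves two ways of joining them, and the first thing to pin down is which bonds each way makes. The path named methyl-bearing carbon at terminal nitrogen is `Fc1ccc([N:6]=[N+:5]=[N-:9])cc1.C[C:3](C)=[CH:4]CC#N>>C[C:3]1(C)[N:9]=[N:5][N:6](c2ccc(F)cc2)[C@@H:4]1CC#N`, and there N6-C4 and N9-C3 form. The path named methyl-bearing carbon at substituted nitrogen is `Fc1ccc([N:6]=[N+:5]=[N-:9])cc1.C[C:3](C)=[CH:4]CC#N>>C[C:3]1(C)[N:6](c2ccc(F)cc2)[N:5]=[N:9][C@H:4]1CC#N`, and there N6-C3 and N9-C4 form. Both paths use the same two molecules and the same three nitrogens; the pairing of the ends is all that differs. Each drawn product is a ring of five atoms, three of them nitrogen, and in each C3-C4 and N5-N6 drop to single bonds.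

What would one predict from these structures alone? The forecaster reasoned that the alkene was electron-rich and that its two methyl groups polarized the double bond. It reasoned that the larger lobe of the filled orbital would sit on C4 and that C3 would best carry positive character. The forecaster judged that the cyano group would only weaken this polarization across the saturated carbon. The forecaster assumed that the filled orbital of the alkene would meet the empty orbital of the azide, and that this empty orbital would be largest at N9. C4 should then bond to N9, and C3 should bond to N6. The forecaster judged that the dimethyl carbon beside the ring-bearing nitrogen would trim this electronic preference without cancelling it. The forecaster expected that the methyl-bearing carbon at substituted nitrogen path would have the lower barrier.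

For the energies, the setting, unless another is named: electronic energy, ωB97M-V/def2-TZVP//B3LYP-D3(BJ)/def2-SVP, the gas phase, with a barrier measured from the separated molecules. The blind forecast that the methyl-bearing carbon at substituted nitrogen path would have the lower barrier does not hold: the barrier in electronic energy above the separated molecules at ωB97M-V/def2-TZVP//B3LYP-D3(BJ)/def2-SVP in the gas phase on the methyl-bearing carbon at substituted nitrogen path, 19.8 kcal/mol, and that on the methyl-bearing carbon at terminal nitrogen path, 19.9 kcal/mol, are about the same.

What has to be known next is the shape of each saddle point. Both transition states hold the reacting atoms in a ring of five atoms, so the two forming bonds of each path are the distances to ask about. In the optimised structure, N9-C3 at the transition state of the methyl-bearing carbon at terminal nitrogen path, 2.10 Å, is shorter than N6-C4, 2.18 Å. For the rival saddle point, N6-C3 at the transition state of the methyl-bearing carbon at substituted nitrogen path, 2.22 Å, is longer than N9-C4, 2.10 Å.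

Distances alone leave a question open: how far has each path come at these points? The scale for that question needs stating, and the bond orders are of Wiberg's kind, in the IAO basis, at B3LYP-D3(BJ)/def2-SVP. The transition state is early in both paths. Do the two paths part company on this score? The two paths are about the same in the mean share of their change in bond order that the two forming bonds have made and the synchronicity, all at the transition state.

Now the gap itself: how far apart do the two barriers stand? The barrier in electronic energy above the separated molecules at ωB97M-V/def2-TZVP//B3LYP-D3(BJ)/def2-SVP in the gas phase of the methyl-bearing carbon at terminal nitrogen path and that of the methyl-bearing carbon at substituted nitrogen path lie 0.1 kcal/mol apart, which counts as about the same. Can one path be named over the other on that figure? The methyl-bearing carbon at substituted nitrogen path and the methyl-bearing carbon at terminal nitrogen path lie too close to name a winner.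

What of the products at the end of each path? The reaction energy in electronic energy between the separate, relaxed molecules of the two sides at ωB97M-V/def2-TZVP//B3LYP-D3(BJ)/def2-SVP in the gas phase on the methyl-bearing carbon at substituted nitrogen path, -31.8 kcal/mol, and that on the methyl-bearing carbon at terminal nitrogen path, -32.2 kcal/mol, are about the same.

A sceptic also asks what the level used for the geometries gives for the same two barriers. The barrier in electronic energy above the separated molecules at B3LYP-D3(BJ)/def2-SVP in the gas phase on the methyl-bearing carbon at substituted nitrogen path, 13.2 kcal/mol, and that on the methyl-bearing carbon at terminal nitrogen path, 13.1 kcal/mol, are about the same.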